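Take a look at `O[CH:3]=[O:9].C/[N:6]=[CH:4]\C>>C[N:6]1[C@@H:3](O)[O:9][C@H:4]1C`, and start with what sits at the reacting atoms: in formic acid, C3 carries a hydroxyl group and a hydrogen next to its double bond to O9, and in the imine, N6 carries a methyl group while C4 carries a methyl group and a hydrogen. A class here gathers steps in which the same bonds change; in this step a carbon-nitrogen bond forms, a carbon-oxygen bond forms, a carbon-nitrogen double bond becomes a single bond and a carbon-oxygen double bond becomes a single bond; its fellow members are steps that start from two molecules, from a public data set, recomputed here. For the class it counts which bonds change and which of them share an atom, nothing else in the molecules; no member has more than 9 non-hydrogen atoms.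

Now to your step: which bonds change, and between which atoms? The imine nitrogen N6 meets C3 of the acid, and N6-C3 forms. The carbonyl oxygen O9 meets the imine carbon C4, and C4-O9 forms. C3-O9 drops to a single bond, and C4-N6 drops to a single bond. How many atoms take part? At the saddle point, the reacting atoms N6, C3, O9 and C4 form a ring of four atoms. And what is new in the product, `C[C@@H:4]1[O:9][C@H:3](O)[N:6]1C`? You now have a four-membered ring in which the two carbons alternate with nitrogen and oxygen. C3 now bears the hydroxyl group, a hydrogen, O9 and N6, while C4 bears a methyl group, a hydrogen, O9 and N6.

Electronic energies in the gas phase, barriers from the separated molecules; both levels on geometries from B3LYP-D3(BJ)/def2-SVP. +0.9 kcal/mol: by so much this step's barrier moves from B3LYP-D3(BJ)/def2-SVP, 38.0 kcal/mol, to ωB97M-V/def2-TZVP, 38.9 kcal/mol. The 88 steps of its class computed alike show +1.0 kcal/mol in the median for that change, eight of ten between -0.4 kcal/mol and +2.4 kcal/mol: this step lies inside that span. A median move of +1.0 kcal/mol is less than the scatter around it: the allowance counts for more than the median; for a next step of this class computed alike, add the class's median to its barrier at B3LYP-D3(BJ)/def2-SVP and allow 1.4 kcal/mol either way for the barrier at ωB97M-V/def2-TZVP: of the steps counted, eight of ten or more bear that out. If nothing is added, this step's barrier at B3LYP-D3(BJ)/def2-SVP is 0.9 kcal/mol off the one at ωB97M-V/def2-TZVP; the sum with the median, 39.0 kcal/mol, is 0.1 kcal/mol off, within the allowance. This step is itself among the 88 steps counted.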